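`[C:4]([NH:5][c:3]1cc(cc(c1)C)C)(=[O:1])[c:2]1sc(N)c(c1C)C(OCC)=O`
`C(c1c[c:8](c([O:12]C)cc1)[NH:7][C:9]([c:11]1[cH:15]nc2c(C(C)(CCC2(C)C)C)[n:10]1)=[O:13])(=O)OC`

The part that moves is the bond between a carbonyl carbon and an amide nitrogen: C4-N5 in `[C:4]([NH:5][c:3]1cc(cc(c1)C)C)(=[O:1])[c:2]1sc(N)c(c1C)C(OCC)=O` (case A) and C9-N7 in `C(c1c[c:8](c([O:12]C)cc1)[NH:7][C:9]([c:11]1[cH:15]nc2c(C(C)(CCC2(C)C)C)[n:10]1)=[O:13])(=O)OC` (case B). Each shows a turn around the bond from carbon to nitrogen in an N-aryl amide. The axis looks alike in both drawings: the carbonyl carbon carries an oxygen, O1 or O13, plus a ring carbon, and the nitrogen carries a hydrogen, H5 or H7, plus a benzene ring carbon, C3 or C8. Behind both energies and geometries stands the neural network potential OrbMol v2. The surroundings differ. In case A, C4 sits on C2 of a thiophene ring, between the ring sulfur and a carbon holding a methyl group; that ring also has an amino group and an ethyl ester. The benzene ring on N5 has methyl groups at both meta positions and bare ortho positions. In case B, C9 sits on C11 of a pyrazine ring, with ring nitrogen N10 bonded to C11, and the pyrazine is fused to a saturated carbocycle carrying methyl groups. The benzene ring on N7 has a methoxy oxygen, O12, on the carbon beside C8, and a methyl ester further round. Keep N10 and O12 in mind as partners for H7.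

Case A first. The side of O1 of case A is held by C3 before the turn and by H5 after the turn. At the transition state C4-N5 of case A comes to 1.45 Å; it is 1.38 Å before the turn and 1.38 Å after the turn. The rest of the molecule joins in: C2-C4 of case A turns as well on the way, and the group joined through N5-C3 of case A turns as well. Gas-phase electronic energy is meant, measured from the first minimum. The turn costs a climb of 10.2 kcal/mol to the saddle point for case A. One starting conformer of each molecule was followed. The second minimum of case A sits 1.8 kcal/mol above the first.

Now case B. The side of O13 of case B is held by C8 before the turn and by H7 after the turn. Follow the hydrogen and the ring around the axis. The dihedral angle O13-C9-N7-H7 of case B goes from about -175° before the turn to 74° at the saddle and to about 10° after the turn, and the dihedral angle O13-C9-N7-C8 of case B is about 0° before the turn, -62° at the saddle and about -170° after the turn. At the saddle point both groups on N7 of case B lean toward O13, one on each face of the carbonyl plane. C9-N7 of case B reads 1.43 Å at the saddle, against 1.36 Å before the turn and 1.37 Å after the turn. The total of the bond angles around N7 of case B is 360° before the turn, about 345° at the saddle and 360° after the turn. Before the turn C9-O13 of case B is 1.21 Å, at the transition state 1.20 Å, after the turn 1.22 Å, and C9-C11 of case B goes from 1.51 Å before the turn to 1.50 Å at the saddle point and to 1.50 Å after the turn. Now the partners picked out from the drawing: the contact H7···N10 of case B goes from 2.2 Å before the turn to 3.4 Å at the saddle and to 3.8 Å after the turn, and before the turn the distance H7···O12 of case B is 3.5 Å, at the saddle point 2.2 Å, after the turn 2.4 Å. Both flanks of the amide take part: the group joined through C8-N7 of case B turns as well, and C9-C11 of case B turns as well on the way. Before the turn the twist about C9-C11 (zero when flat) of case B is about 0°, at the transition state about 15°, after the turn about 35°. This turn takes a climb of 17.1 kcal/mol to the saddle point for case B. Counted from the start, the final form of case B is 1.7 kcal/mol higher. The final form then faces a barrier of 15.4 kcal/mol for the way back of case B.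

A word on the method behind all these figures. OrbMol v2 was fitted to ωB97M-V with def2-TZVPD. Each path here is a single thread. A single transition state was found for each molecule, and more may exist. Now the pair side by side. Case A passes over a barrier 6.9 kcal/mol lower than that of case B. Look back at the drawings: thiophene against pyrazine, bare ortho positions against a methoxy group, and a ring nitrogen beside the acyl carbon in case B alone. These are different molecules, so a gap in barrier need not come from the axis alone.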